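`O=c1o[cH:3][cH:9][c:2](C(F)(F)F)[cH:5]1.[CH:7]#[CH:6]>>O=C1O[C@@H:3]2[CH:9]=[C:2](C(F)(F)F)[C@H:5]1[CH:7]=[CH:6]2`

`O=c1o[cH:3][cH:9][c:2](C(F)(F)F)[cH:5]1.CO[C:7]#[CH:6]>>CO[C:7]1=[CH:6][C@@H:3]2OC(=O)[C@H:5]1[C:2](C(F)(F)F)=[CH:9]2`

One class holds both reactions shown: taken from left to right as drawn, either one is a Diels-Alder reaction of a 2-pyrone with an alkyne.

The hydrogen member and the methoxy member differ at one position: C7 carries a hydrogen atom in the hydrogen member and a methoxy group in the methoxy member. The left-hand side of each reaction holds two molecules. One is the same in both: a six-membered ring of five carbon atoms and one oxygen atom, in which a carbonyl carbon and C3 flank the ring oxygen and C2 bears a trifluoromethyl group. The other is an alkyne with the triple bond C7-C6. The right-hand side of each reaction holds one bicyclic molecule. The bond changes are the same in both members. Two bonds form, C5-C7 and C3-C6, and no pair of atoms bonded on the left-hand side comes apart. C5-C2 and C9-C3 drop to single bonds, C2-C9 rises to a double bond, and C7-C6 is a double bond on the right-hand side. C3 and C5 are now the bridgeheads of three bridges of two atoms each: C9 and C2, C6 and C7, and the ring oxygen with the carbonyl carbon. The methoxy group is bonded through its oxygen to C7 on both sides, and it therefore stands on an atom whose bonds change: on the left-hand side at one end of the triple bond, on the right-hand side on a carbon of the double bond C7-C6, directly beside the bridgehead C5.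

A reaction energy is, for both members, the difference between the separate, relaxed molecules of the two sides, left-hand side subtracted from right-hand side; neither the kind of energy nor the medium changes: each number is an electronic reaction energy in the gas phase; which member has the lower, that is the more negative, reaction energy is said only for differences above 1.0 kcal/mol; the four numbers rest on the structures optimised at B3LYP-D3(BJ)/def2-SVP.

The reaction energies at B3LYP/def2-SVP are -34.2 kcal/mol (the hydrogen member) and -42.5 kcal/mol (the methoxy member), so that the methoxy member lies 8.3 kcal/mol lower.

At B3LYP-D3(BJ)/def2-SVP the reaction energy of the hydrogen member is -40.4 kcal/mol and that of the methoxy member -50.1 kcal/mol; the difference comes to 9.7 kcal/mol, and the lower value belongs to the methoxy member.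

On paper, the methoxy member's reaction forwards and the hydrogen member's backwards add up to an exchange, whose energy is the methoxy member's reaction energy less the hydrogen member's.

On going from B3LYP/def2-SVP to B3LYP-D3(BJ)/def2-SVP the reaction energy of the hydrogen member shifts by -6.2 kcal/mol, the one of the methoxy member by -7.6 kcal/mol; with its sign, the difference is -8.3 kcal/mol before and -9.7 kcal/mol after the change, 1.4 kcal/mol apart.

For this class the count runs over 550 pairs, which draw on 320 reactions: the median sizes are 8.9 kcal/mol for the shift of a reaction energy and 1.2 kcal/mol for the change of a difference; in eight pairs out of ten the change stays at 2.3 kcal/mol or less; 433 pairs can be ranked at B3LYP/def2-SVP, and at B3LYP-D3(BJ)/def2-SVP the ranking is unchanged in 377, reversed in 4 and lost, as too close, in 52; the pairs counted for the class include this pair.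

If a pair is a new one of this class, no correction is applied: the difference at B3LYP/def2-SVP is taken over at B3LYP-D3(BJ)/def2-SVP, and eight times out of ten that misses by 2.3 kcal/mol or less; the lower member stays the lower in 377 of 433 pairs that can be ranked; a difference changes by 1.2 kcal/mol in the median, a reaction energy on its own shifts by 8.9 kcal/mol: at least twice as much; the 2.3 kcal/mol reflects how the differences scatter, not how accurate either level is.

The rule, applied to this pair, misses by 1.4 kcal/mol, within the 2.3 kcal/mol allowed; at B3LYP/def2-SVP as at B3LYP-D3(BJ)/def2-SVP, the lower reaction energy belongs to the methoxy member.

How often such an estimate holds was counted on some computed cases of the class; for further cases it may hold less often.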